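In `COC(=O)[c:3]1c(=O)o[cH:6][cH:9][cH:8]1` the ring has six atoms, one of them an oxygen. C3 carries the ester group and stands next to the ring carbonyl carbon, so two carbonyl carbons are attached to it. C6 carries one hydrogen and stands next to the ring oxygen. C8 and C9 lie between these two atoms, and each of them carries one hydrogen. In `CO[CH:5]=[CH2:2]` the two alkene carbons differ: C5 bears the methoxy group, and C2 is a methylene end with two hydrogens. The step as drawn is `COC(=O)[c:3]1c(=O)o[cH:6][cH:9][cH:8]1.CO[CH:5]=[CH2:2]>>COC(=O)[C@@:3]12C(=O)O[C@@H:6]([CH:9]=[CH:8]1)[C@H:5](OC)[CH2:2]2`. The step drawn here, read from left to right, is a Diels-Alder reaction of a 2-pyrone with an alkene.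

Two bonds form, C3-C2 and C6-C5, so the carbon with the ester group joins the methylene end, and the ring carbon beside the oxygen joins the carbon with the methoxy group. The drawn structures also require changes among the bonds already present: C8-C9 rises to a double bond, C3-C8 drops to a single bond, C9-C6 drops to a single bond, and C2-C5 drops to a single bond. Neither new bond touches the ring oxygen or the ring carbonyl carbon, and the ester group stays on C3. In `COC(=O)[C@:3]12[CH:8]=[CH:9][C@H:6](OC1=O)[C@H:5](OC)[CH2:2]2`, C3 and C6 are linked by three bridges of two atoms each: the carbonyl carbon with the ring oxygen, C8 with C9, and C2 with C5. The methoxy group now stands on C5, next to C6.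

Two conventions apply to the path. Charges are IAO charges and bond orders are Wiberg bond orders in the IAO basis. Barriers are counted from the complex of the two partners; unless something else is named they are given in electronic energy, in the gas phase, at B3LYP-D3(BJ)/def2-SVP. The path has a single stage.

The atoms to watch are C3 and C2 on one side, C6 and C5 on the other. At 4% of the stretch of the path in which the bonds change the electronic energy at B3LYP-D3(BJ)/def2-SVP in the gas phase is 11.9 kcal/mol above the complex of the two partners, with C3-C2 at 2.60 Å (bond order 0.06), C6-C5 at 2.60 Å (0.06).

Where does the transition state lie? The transition state lies at 51% of the stretch of the path in which the bonds change. How high does it stand? The calculation gives a 27.5 kcal/mol barrier in electronic energy above the complex of the two partners at B3LYP-D3(BJ)/def2-SVP in the gas phase, with a 30.1 kcal/mol barrier in electronic energy above the complex of the two partners at ωB97M-V/def2-TZVP//B3LYP-D3(BJ)/def2-SVP in the gas phase beside it.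

What separates C3 from C2, and C6 from C5, at the saddle point? At 51% of the stretch of the path in which the bonds change the electronic energy at B3LYP-D3(BJ)/def2-SVP in the gas phase is 27.5 kcal/mol above the complex of the two partners, with C3-C2 at 2.16 Å (bond order 0.42), C6-C5 at 2.11 Å (0.43). At 51% of that stretch the path is not yet at its end: the energy there lies 39.3 kcal/mol above the minimum at the product end of the path. The whole step has a -11.8 kcal/mol reaction energy in electronic energy between the minima at the two ends of the path at B3LYP-D3(BJ)/def2-SVP in the gas phase.

How far have the two forming bonds changed at the transition state? The two forming bonds have made 45% of their change in bond order at the transition state, on average: by that measure (under 40% early, over 60% late) it is central; where it lies on the way, in per cent of the stretch, is another measure. On the same geometries the more reliable ωB97M-V/def2-TZVP gives this step a reaction energy of -19.2 kcal/mol.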